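`C[C:6]1(N)[C:3](=O)[CH2:5][CH2:1]1`

Bonds to sort out, by label: C6-C3, C1-C5, C6-C1 and C5-C3, in `C[C:6]1(N)[C:3](=O)[CH2:5][CH2:1]1>>C[C:6](N)=[CH2:1].O=[C:3]=[CH2:5]`. The bonds that change in this step: two carbon-carbon bonds break and two carbon-carbon single bonds become double bonds; the members of its class, steps that start from one molecule, drawn from two public data sets and recomputed here, share this pattern. The class takes in which changing bonds share an atom and leaves out all else in a structure; in size the members go up to 10 non-hydrogen atoms. The reactant is a cyclobutanone, a four-membered carbon ring made of C6, C3, C5 and C1, with C3 as the carbonyl carbon. C6 is the ring carbon next to the carbonyl on one side; besides its ring bonds to C3 and C1 it bears a methyl group and an amino group, so it carries no hydrogen. C5 and C1 are methylene carbons bonded to each other, with C5 bonded to C3 and C1 bonded to C6. C6-C3 breaks and C1-C5 breaks; these are opposite bonds of the ring and share no atom. C6-C1 rises to a double bond, and C5-C3 rises to a double bond. At the saddle point the reacting atoms C6, C3, C5 and C1 form a ring of four atoms. Two molecules come out. C6 now bears a double bond to the methylene C1 in the enamine `C=C(C)N`, and C3 now has double bonds to oxygen and to the methylene C5 in ketene `C=C=O`. On geometries from B3LYP-D3(BJ)/def2-SVP throughout: electronic energies in the gas phase, with barriers from the minimum at the reactant end of the path. 50.5 kcal/mol at B3LYP-D3(BJ)/def2-SVP, 55.7 kcal/mol at ωB97M-V/def2-TZVP: this step's barrier moves by +5.2 kcal/mol between the two. That move has a median of +4.6 kcal/mol in its class (67 steps computed alike) and runs from +2.3 kcal/mol to +6.7 kcal/mol in eight of ten: this step lies inside that span. For a next step computed alike expect the barrier at ωB97M-V/def2-TZVP within 2.3 kcal/mol of its barrier at B3LYP-D3(BJ)/def2-SVP plus the class's median: the sum lay that near in eight of ten or more of the steps counted. Taken as it is, this step's barrier at B3LYP-D3(BJ)/def2-SVP misses the one at ωB97M-V/def2-TZVP by 5.2 kcal/mol; with the median added the sum reads 55.1 kcal/mol and misses by 0.6 kcal/mol: within the allowance. This step belongs to the 67 steps counted.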